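`C=[C:9](C)[C:8](=O)[CH2:6][CH:5]=O`

The bonds C9-C5, C6-C5 and C8-C9 are the ones to make and break in `C=[C:9](C)[C:8](=O)[CH2:6][CH:5]=O>>O=[C:8]=[CH2:6].C=[C:9](C)[CH:5]=O`. What is called its class here: steps of two public data sets, computed anew, whose bonds form, break and change in order between the same elements and in the same pattern as this one's.

C9-C5 has to form, while C6-C5 and C8-C9 have to break, so one new bond is made and two are lost, and each of the three joins carbon to carbon. The starting material is a single open-chain molecule with two carbonyl groups: an aldehyde at C5 and a ketone at C8, with the methylene carbon C6 between them. C5 bears one hydrogen and its oxygen, and C6 bears two hydrogens. C8 bears its oxygen and is attached to C9, an alkene carbon that carries a methyl group and a double bond to a terminal methylene group. C5 and C9 are not bonded in the starting material: the chain runs from C5 through C6 and C8 to C9. The methyl group, the terminal methylene group and both oxygens stay attached as drawn, and no atom on either side of the reaction carries a formal charge. At the saddle point, the reacting atoms C5, C6, C8 and C9 form a ring of four atoms. The single molecule then becomes two. C6-C8 rises to a double bond, which gives ketene, with C8 still bearing its oxygen and C6 its two hydrogens. The new C9-C5 bond gives methacrolein, in which the aldehyde carbon C5 now stands on the alkene carbon C9.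

Barriers from the minimum at the reactant end of the path, in electronic energy, in the gas phase, on geometries optimised at B3LYP-D3(BJ)/def2-SVP. +1.1 kcal/mol: by so much this step's barrier moves from M06-2X/def2-TZVP, 81.9 kcal/mol, to ωB97M-V/def2-TZVP, 83.0 kcal/mol. In its class, 413 steps computed alike, the same change comes to +0.6 kcal/mol in the median and to between -0.9 kcal/mol and +1.7 kcal/mol in eight of ten: this step lies inside that span. Add the class's median to a barrier at M06-2X/def2-TZVP: in eight of ten or more of these steps the sum lay within 1.5 kcal/mol of the barrier at ωB97M-V/def2-TZVP; on a next step of the class allow for as much. For this step too the sum came within the allowance: 82.5 kcal/mol, 0.5 kcal/mol from its barrier at ωB97M-V/def2-TZVP; with nothing added the two barriers lie 1.1 kcal/mol apart; this step is one of the 413 steps counted.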